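Which bonds have to be made and broken between the labelled atoms of `Clc1ccc([C:6]#[N+:7][S-:9])cc1.CS[CH:3]=[CH2:4]>>CS[C@@H:3]1[S:9][N:7]=[C:6](c2ccc(Cl)cc2)[CH2:4]1`, and what barrier does the calculation give for this step? The step drawn here, read from left to right, is a 1,3-dipolar cycloaddition of a nitrile sulfide to an alkene. The bonds to be made are C6-C4 and S9-C3. Among the bonds already drawn, C6-N7 drops to a double bond and C4-C3 drops to a single bond. The nitrile sulfide `[S-:9][N+:7]#[C:6]c1ccc(Cl)cc1` holds a chain of three heavy atoms: C6, N7 and S9. C6 carries a para-chlorophenyl group and is triply bonded to N7. N7 bears a formal positive charge and is singly bonded to S9, which bears a formal negative charge and has no other neighbour. The alkene `[CH2:4]=[CH:3]SC` is methyl vinyl sulfide. Its C3 carries one hydrogen and the sulfur of the methylthio group, and its C4 is a methylene end with two hydrogens. The partners are joined end to end: C6 meets the methylene end C4, and S9 meets C3, the carbon with the sulfur substituent. New in the product `CS[C@H:3]1[CH2:4][C:6](c2ccc(Cl)cc2)=[N:7][S:9]1` is a ring of five atoms, made up of S9, N7, C6, C4 and C3, and the formal charges of N7 and S9 are gone. C6 keeps its para-chlorophenyl group and now bears C4 as well. C3 now bears two sulfur atoms, S9 and that of the methylthio group, beside its one hydrogen, and it is a stereocentre, drawn in one configuration. Gas phase, electronic energies, barriers from the complex of the two partners; the geometries come from B3LYP-D3(BJ)/def2-SVP. From the separated molecules this step's barrier at B3LYP/def2-SVP reads 10.2 kcal/mol; they first bind to a complex 3.0 kcal/mol below them, and from that complex the barriers here are counted. The depth of the complex is no sharp number here: in a double-zeta basis close partners borrow each other's basis functions, and that lowers both the complex and the transition state by a few kcal/mol against the separated molecules. This step's barrier is 13.2 kcal/mol at B3LYP/def2-SVP and 11.7 kcal/mol at B3LYP-D3(BJ)/def2-SVP: it moves by -1.5 kcal/mol. Among the 667 steps of its class computed alike the median move is -2.7 kcal/mol; between -3.8 kcal/mol and -1.2 kcal/mol lie eight of ten: this step lies inside that span. In eight of ten or more of these steps the class's median, added to the barrier at B3LYP/def2-SVP, gave the barrier at B3LYP-D3(BJ)/def2-SVP to within 1.5 kcal/mol: on a next step of the class computed alike allow for that much. For this step too the sum came within the allowance: 10.5 kcal/mol, 1.2 kcal/mol from its barrier at B3LYP-D3(BJ)/def2-SVP; without the median added the miss is 1.5 kcal/mol; this step is one of the 667 steps counted.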